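I start from the drawing: `COC(=O)[c:7]1[n:2][cH:6][cH:10][n:1][n:5]1.C1[CH:11]=[CH:8]1>>COC(=O)[C@@:7]12[N:2]=[CH:6][C@@H:10]([N:1]=[N:5]1)[C@H:8]1C[C@@H:11]21`. The left partner is a six-membered ring with three nitrogens. C7 carries the ester group, and its ring neighbours are N2 and N5. C10, opposite it in the ring, carries a hydrogen, and its ring neighbours are C6 and N1. The other partner is a three-membered ring. Its double bond joins C11 and C8, and each of these two carbons carries a hydrogen. That gives me the reacting atoms. C7-C11 forms. C10-C8 forms.

The step drawn here, read from left to right, is a Diels-Alder reaction of an azine with an alkene.

Now the rest of the bookkeeping. N5-N1 rises to a double bond. N2-C6 rises to a double bond. C11-C8 drops to a single bond. In the product, C7 and C10 are joined by three bridges: one through N5 and N1, one through N2 and C6, one through C11 and C8. The methylene carbon stays in its three-membered ring.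

So I know where the atoms go. How high is the climb to the saddle point of this step? And when somebody says "the barrier", which number is meant? I will take one kind of energy at a time.

What follows is electronic energy at ωB97M-V/def2-TZVP on geometries from B3LYP-D3(BJ)/def2-SVP in the gas phase wherever nothing else is named, with each barrier counted from the separated molecules. I begin with the bare electronic energy. The calculation finds a barrier in electronic energy above the separated molecules at ωB97M-V/def2-TZVP//B3LYP-D3(BJ)/def2-SVP in the gas phase that comes to 8.8 kcal/mol.

Now I add the zero-point energy. My next entry is a barrier in electronic energy with zero-point energy above the separated molecules at ωB97M-V/def2-TZVP//B3LYP-D3(BJ)/def2-SVP in the gas phase that comes to 10.3 kcal/mol.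

Then I note a barrier in enthalpy above the separated molecules at ωB97M-V/def2-TZVP//B3LYP-D3(BJ)/def2-SVP in the gas phase that comes to 9.3 kcal/mol. I check that correction on its own: going from electronic energy to enthalpy at B3LYP-D3(BJ)/def2-SVP in the gas phase moves the barrier, counted from the separated molecules, by 0.5 kcal/mol, which counts as about the same.

Now free energy. The free energy of activation is the free energy of the saddle point minus the free energy of the starting molecules, at a stated temperature and standard state. For this step I write down a barrier in free energy (harmonic, 1 atm) above the separated molecules at ωB97M-V/def2-TZVP//B3LYP-D3(BJ)/def2-SVP in the gas phase that comes to 22.9 kcal/mol. I check this correction on its own too: going from electronic energy to free energy (harmonic, 1 atm) at B3LYP-D3(BJ)/def2-SVP in the gas phase raises the barrier, counted from the separated molecules, by 14.1 kcal/mol.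

Then I change how the low modes are handled. The entry becomes a barrier in free energy (low modes after Grimme, 1 atm) above the separated molecules at ωB97M-V/def2-TZVP//B3LYP-D3(BJ)/def2-SVP in the gas phase that comes to 23.0 kcal/mol.

The standard state is the last thing I change. With the harmonic modes I get a barrier in free energy (harmonic, 1 M) above the separated molecules at ωB97M-V/def2-TZVP//B3LYP-D3(BJ)/def2-SVP in the gas phase that comes to 21.0 kcal/mol. With the Grimme treatment I get a barrier in free energy (low modes after Grimme, 1 M) above the separated molecules at ωB97M-V/def2-TZVP//B3LYP-D3(BJ)/def2-SVP in the gas phase that comes to 21.1 kcal/mol.

Where does the step lead? The path shows a reaction energy of -32.6 kcal/mol in electronic energy between the minima at the two ends of the path at B3LYP-D3(BJ)/def2-SVP in the gas phase. The step has a reaction energy of -39.5 kcal/mol in electronic energy between the minima at the two ends of the path at ωB97M-V/def2-TZVP//B3LYP-D3(BJ)/def2-SVP in the gas phase.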